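One bond has to be made in `C[C:6](/[CH:9]=[N:3]/c1ccncc1)=[N+:7]=[N-:2]>>C[c:6]1[cH:9][n:3](-c2ccncc2)[n:2][n:7]1`, namely N3-N2, and none has to be broken. The step drawn here, read from left to right, is a ring closure of an alpha-diazoimine to a 1,2,3-triazole. The reactant `C[C:6](/[CH:9]=[N:3]/c1ccncc1)=[N+:7]=[N-:2]` holds a diazo group and an imine on neighbouring carbons. Five atoms form an open chain in the order N3, C9, C6, N7, N2, and each end of this chain is a nitrogen. The imine part is the double bond N3-C9, and the diazo part runs from C6 through N7 to N2. Formally, N7 bears a positive charge and N2 a negative one. C6 carries a methyl group and C9 carries one hydrogen. N3 carries a pyridine ring, attached through the ring carbon opposite the pyridine nitrogen. The product `C[c:6]1[cH:9][n:3](-c2ccncc2)[n:2][n:7]1` is the triazole, a neutral molecule with no formal charges, in which the two ends of the chain are joined and the five atoms make up a five-membered ring. Its three ring nitrogens stand in a row, with N2 between N3 and N7, and C6 and C9 complete the ring. In the ring drawn with localised double bonds, N3-C9 and C6-N7 each drop to a single bond and C9-C6 rises to a double bond. Each reaction energy is the difference between the minima at the two ends of the path: what the product side has, less what the reactant side has; throughout this class one molecule becomes another; energies, geometries and harmonic frequencies alike come from B3LYP-D3(BJ)/def2-SVP, gas phase; free energies are for ideal gases at 298.15 K, each species at 1 atm. The electronic reaction energy of this step, -19.8 kcal/mol, becomes -16.6 kcal/mol in free energy: the correction amounts to +3.2 kcal/mol. The correction splits into +1.1 kcal/mol from zero-point energy and thermal enthalpy and +2.1 kcal/mol from the entropy term. Leaving the class aside and counting all 550 computed steps in which one molecule becomes another, none larger than 23 non-hydrogen atoms, the median of the corrections is +0.7 kcal/mol and four in five fall between -1.8 kcal/mol and +3.6 kcal/mol; so a step of no known class is estimated by its electronic reaction energy plus 0.7 kcal/mol, with 2.9 kcal/mol as the margin. Among 38 counted steps of this class the median correction is +3.4 kcal/mol; +2.9 kcal/mol to +3.9 kcal/mol holds four in five; the step told here stands inside that range. The class's rule gives a further step's reaction energy in free energy as its electronic reaction energy plus 3.4 kcal/mol, give or take 0.5 kcal/mol, that range's farthest reach from its median; a margin here is on the correction alone, not on the reaction energy's own accuracy. For this step the coarser estimate is -19.1 kcal/mol, the computed value -16.6 kcal/mol: 2.5 kcal/mol away, inside the coarser rule's margin of 2.9 kcal/mol. The class's rule yields -19.8 kcal/mol plus 3.4 kcal/mol, that is -16.4 kcal/mol, and leaves 0.2 kcal/mol to the computed -16.6 kcal/mol: inside the class's margin of 0.5 kcal/mol; the nearer estimate is the class's.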